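The forecaster's first thought on seeing the two structures was that a four-carbon diene would add across one double bond of a quinone ring in a single event. The pair is `[CH2:8]=[CH:5][C:9](=[CH2:1])Cl` and `O=C1C=CC(=O)[C:2](F)=[CH:3]1`, and the product drawn is `O=C1C=CC(=O)[C@:2]2(F)[CH2:1][C:9](Cl)=[CH:5][CH2:8][C@H:3]12`. To fix the names, partner A is `[CH2:8]=[CH:5][C:9](=[CH2:1])Cl`, which bears C1, C5, C8 and C9, and partner B is `O=C1C=CC(=O)[C:2](F)=[CH:3]1`, which bears C2 and C3. Read off the drawings, the chlorine stands on C9, an inner carbon of the chain that runs C1, C9, C5, C8. The fluorine stands on C2, and C3 next to it carries only a hydrogen. C8-C3 forms and C1-C2 forms, so a new six-membered ring is fused onto the old one. Inside the chain, C5-C9 rises to a double bond. C8-C5 drops to a single bond, C9-C1 drops to a single bond, and C3-C2 drops to a single bond.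

The forecaster reasoned that the two carbonyl groups and the fluorine should make the quinone hungry for electrons. It thought that the chlorinated diene would be the partner that supplies them. The forecaster judged that such a pairing should need only a moderate push in enthalpy, and that the gain from the new bonds would pay back the cost of making them at two points at once. On the look of the saddle point, the forecaster pictured long partial bonds and carbons that would still be close to flat, so it expected an early transition state.

On the two new bonds, the forecaster argued that they should not be equally far along. It reasoned that C3 would be easy to approach, whereas C2 would have to bend out of plane while carrying a halogen and would end up with four non-hydrogen neighbours. The forecaster concluded that C8-C3 should be the shorter of the two contacts and that C1-C2 should be the longer.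

Now to the computed structure. The saddle point that was located is the exo one, with the reacting atoms in a ring of six, and it carries a single imaginary frequency of 465i cm-1. At the ring carbon with the hydrogen, the saddle point shows C8-C3 measuring 2.25 Å at the transition state. The forecast of 2.15 Å for C8-C3 is 0.10 Å shorter than the calculated value and counts as a hit. At the fluorine-bearing carbon the optimised geometry has C1-C2 measuring 2.23 Å. For this second contact, the forecast of 2.35 Å for C1-C2 is 0.12 Å longer than the calculated value and counts as a hit. Set side by side, C8-C3 at the transition state, 2.25 Å, and C1-C2, 2.23 Å, are about the same. The motion along the imaginary mode can be split between the two contacts: of the stretching of the two forming bonds in the imaginary mode, C8-C3 makes up 49%. As for the course of the path, along the path C1-C2 and C8-C3 change together.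

How much bonding is there at these distances? A word on the bookkeeping: the charges are IAO charges and the bond orders are of Wiberg's kind, in the IAO basis, at B3LYP-D3(BJ)/def2-SVP. By that count the calculation finds C8-C3 with a bond order of 0.34 at the transition state and C1-C2 with a bond order of 0.34. Inside partner A the coming double bond is C5-C9 with a bond order of 1.34, and in partner B the bond under attack is C3-C2 with a bond order of 1.37. Averaged over both new bonds, the two forming bonds have made 35% of their change in bond order on average. Regarding where the saddle point lies on the way, the blind forecast that the transition state would be early holds: the transition state is early.

Which way do the electrons move? In the frontier orbitals, the gap from the HOMO of partner B to the LUMO of partner A at B3LYP-D3(BJ)/def2-SVP, 6.5 eV, is larger than the gap from the HOMO of partner A to the LUMO of partner B at B3LYP-D3(BJ)/def2-SVP, 2.9 eV. At the saddle point itself, partner A has given up 0.14 e of charge at the transition state.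

What remains is the height of the climb. The convention comes before any energy: energies are given in enthalpy at ωB97M-V/def2-TZVP//B3LYP-D3(BJ)/def2-SVP in the gas phase, unless something else is named, and a barrier is counted from the separated molecules. The end of the reaction is marked by a -43.1 kcal/mol reaction energy in enthalpy between the separate, relaxed molecules of the two sides at ωB97M-V/def2-TZVP//B3LYP-D3(BJ)/def2-SVP in the gas phase. The cost of reaching the saddle geometry can be taken apart for the two molecules: the 20.8 kcal/mol of electronic energy to distort partner A, the 11.3 kcal/mol of electronic energy to distort partner B and the electronic interaction energy of -19.8 kcal/mol between them add up to the barrier of 12.3 kcal/mol in electronic energy above the separated molecules at B3LYP-D3(BJ)/def2-SVP in the gas phase. With the energies refined, the climb amounts to a barrier of 19.0 kcal/mol in enthalpy above the separated molecules at ωB97M-V/def2-TZVP//B3LYP-D3(BJ)/def2-SVP in the gas phase. The blind forecast of 17.0 kcal/mol for the barrier in enthalpy above the separated molecules at ωB97M-V/def2-TZVP//B3LYP-D3(BJ)/def2-SVP in the gas phase lies 2.0 kcal/mol under the calculated value and counts as a hit.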